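Let us put the reaction on the board, `Cl[C:5]#[N+:3][O-:7].CC[C:8](C(F)(F)F)=[O:1]>>CC[C@@:8]1(C(F)(F)F)[O:7][N:3]=[C:5](Cl)[O:1]1`, and name the bonds that have to be made: C5-O1 and O7-C8. Nothing on the drawing comes apart outright, yet old bonds give something up: C5-N3 drops to a double bond and O1-C8 drops to a single bond.

The ketone partner, `CC[C:8](=[O:1])C(F)(F)F`, is the same throughout. Its C8 bears an ethyl group and a trifluoromethyl group, and O1 is its carbonyl oxygen. That group on C8 stays put on every line of the board; when we say the trifluoromethyl member, we mean the group on C5. The other partner is a chain of three atoms, C5, N3 and O7, with a positive charge drawn on N3 and a negative charge drawn on O7. The product ring, as drawn, has five atoms, in the sequence C8, O7, N3, C5, O1. In all six members the reacting atoms form a ring of five atoms at the transition state, and O1 is the atom that takes up the bond to C5.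

What differs from member to member is the group on C5. It sits directly on an atom of the new ring, the carbon that receives O1, and C5 itself stands two bonds from C8 in the product, by way of O1. Let us sort the six by the atom that joins the group to C5. A halogen sits there in the chloro member, `[O-:7][N+:3]#[C:5]Cl`, and in the bromo member, `[O-:7][N+:3]#[C:5]Br`. A carbon sits there in three: the methyl member, `C[C:5]#[N+:3][O-:7]`, the trifluoromethyl member, `[O-:7][N+:3]#[C:5]C(F)(F)F`, and the vinyl member, `C=C[C:5]#[N+:3][O-:7]`. These three differ in what that carbon carries: three hydrogens, three fluorines, or a double bond to a methylene end. The hydrogen member, `[CH:5]#[N+:3][O-:7]`, stands alone, with a hydrogen on C5.

Now the open matters. How high is the climb in each member? How far have the new bonds come at the transition state, and how evenly? Which other quantity changes from member to member along with the climb?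

We need terms for the energies: here the level is ωB97M-V/def2-TZVP//B3LYP-D3(BJ)/def2-SVP in the gas phase, energies are told in electronic energy and a barrier is measured from the separated molecules, save where something else is named. Across our six molecules, in rising order of the barrier in electronic energy above the separated molecules at ωB97M-V/def2-TZVP//B3LYP-D3(BJ)/def2-SVP in the gas phase: the chloro member, 7.5 kcal/mol, and the methyl member, 7.7 kcal/mol, and the bromo member, 8.0 kcal/mol, and the vinyl member, 8.1 kcal/mol, about the same; the hydrogen member, 12.2 kcal/mol, and the trifluoromethyl member, 12.2 kcal/mol, about the same.

We look next at the transition states themselves, and for that we need a second convention: the charges are IAO charges and the bond orders are of Wiberg's kind, in the IAO basis, at B3LYP-D3(BJ)/def2-SVP. Where do these saddle points lie along the path? The transition state is early in all six members.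

Then the two new bonds, one against the other. With hydrogen on C5, O7-C8 and C5-O1 are about equally far along at the transition state of the hydrogen member, and we read a synchronicity of 1.00 at the transition state of the hydrogen member. The trifluoromethyl member is our next case: C5-O1 and O7-C8 are about equally far along at the transition state of the trifluoromethyl member, with a synchronicity of 0.97 at the transition state of the trifluoromethyl member. What of the methyl member? There C5-O1 has covered 27% of the way to its product bond order at the transition state of the methyl member, and O7-C8 has covered 33% of the way to its product bond order. Its evenness comes out as a synchronicity of 0.89 at the transition state of the methyl member, and the vinyl member stands beside it with a synchronicity of 0.91 at the transition state of the vinyl member. For the chloro member we write down a synchronicity of 0.92 at the transition state of the chloro member. For the bromo member we write down a synchronicity of 0.94 at the transition state of the bromo member.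

Now a quantity of the reactant alone: what charge does C5 carry? Along the six, in rising order of the charge on C5 at the reactant end of the path: the hydrogen member, -0.16 e, and the bromo member, -0.15 e, about the same; the chloro member, -0.07 e, and the trifluoromethyl member, -0.06 e, about the same; the methyl member, 0.02 e, and the vinyl member, 0.02 e, about the same. Across the series the barrier in electronic energy above the separated molecules at ωB97M-V/def2-TZVP//B3LYP-D3(BJ)/def2-SVP in the gas phase shows no usable straight-line relation with the charge on C5 at the reactant end of the path.

We turn from the start of the path to its two ends, the separate molecules on each side. For the reaction as a whole, in rising order of the reaction energy in electronic energy between the separate, relaxed molecules of the two sides at ωB97M-V/def2-TZVP//B3LYP-D3(BJ)/def2-SVP in the gas phase: the chloro member, -50.2 kcal/mol; the bromo member, -46.9 kcal/mol; the trifluoromethyl member, -44.5 kcal/mol, and the vinyl member, -44.4 kcal/mol, and the methyl member, -44.3 kcal/mol, about the same; the hydrogen member, -41.5 kcal/mol.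

Does the reaction energy go along with the barrier here?

Among the six members, in every pair that differs in both, the lower barrier in electronic energy above the separated molecules at ωB97M-V/def2-TZVP//B3LYP-D3(BJ)/def2-SVP in the gas phase goes with the lower reaction energy between the separate, relaxed molecules of the two sides; in two further pairs the barrier differs though the reaction energy does not.

Back to the transition state, and to O7-C8. Taking the groups as we drew them, the optimised structures have O7-C8 measuring 2.11 Å at the transition state of the chloro member and O7-C8 measuring 2.09 Å at the transition state of the bromo member, then O7-C8 measuring 2.11 Å at the transition state of the hydrogen member. With a carbon on C5 we find O7-C8 measuring 2.05 Å at the transition state of the methyl member, O7-C8 measuring 2.06 Å at the transition state of the vinyl member and O7-C8 measuring 2.17 Å at the transition state of the trifluoromethyl member.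

And the O7-C8 distance at the transition state, does it go along with the barrier?

Among the six members, in every pair that differs in both, the lower barrier in electronic energy above the separated molecules at ωB97M-V/def2-TZVP//B3LYP-D3(BJ)/def2-SVP in the gas phase goes with the shorter O7-C8 distance at the transition state; in two further pairs the barrier differs though that distance does not.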